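What the forecaster could see: the drawn structures, the bonds that change, the level, the medium and the question asked. What it could not see: any number from the calculation, which means no energy, no length and no charge. The step as drawn: `CC/[CH:3]=[N+:7](/C)[CH2-:2].C[C:8](CC#N)=[CH2:4]>>CC[C@H:3]1[N:7](C)[CH2:2][C@@:8](C)(CC#N)[CH2:4]1`. As drawn, from left to right, this step is a 1,3-dipolar cycloaddition of an azomethine ylide to an alkene. Partner A is `[CH2-:2]/[N+:7](C)=[CH:3]\CC`, which bears C2, C3 and N7, and partner B is `[CH2:4]=[C:8](C)CC#N`, which bears C4 and C8.

Reading the atoms off the drawing. In partner A, C3 carries an ethyl group and one hydrogen, N7 carries a methyl group and the formal positive charge, and C2 is a bare methylene end with the formal negative charge. In partner B, C4 is a bare methylene end, and C8 carries a methyl group and a cyanomethyl group. Two bonds form, C3-C4 and C2-C8, and they close a ring of five atoms: C3, C4, C8, C2 and N7. C3-N7 drops to a single bond, and C4-C8 drops to a single bond. In the product C8 has four carbon neighbours and N7 is neutral.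

Now the forecaster's reasoning, from that drawing alone. The forecaster reasoned that a cyano group one carbon removed from the alkene would polarize the double bond only weakly. It concluded that the alkene would be weakly activated and that the barrier should be somewhat higher than for a strongly activated alkene. The forecaster expected a quaternary centre forming at C8 to keep C2-C8 long at the transition state. The forecaster expected C3-C4 at the bare methylene end to be shorter than C2-C8. The transition state was expected to be early, with both forming bonds still long.

Three things to check against the calculation: the two lengths, the position of the transition state, the barrier.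

The transition state here is the endo one, taking methyl as the reference group, and the reacting atoms form a ring of five atoms. The optimised structure has C3-C4 measuring 2.48 Å at the transition state. The forecast of 2.25 Å for C3-C4 came out 0.23 Å too short. On the substituted side of the alkene, the saddle point has C2-C8 measuring 2.49 Å. The forecast of 2.55 Å for C2-C8 came out 0.06 Å too long, which counts as a hit. Side by side, C3-C4 at the transition state, 2.48 Å, and C2-C8, 2.49 Å, are about the same. For scale, the path runs on to C3-C4 measuring 1.56 Å at the product end of the path and C2-C8 measuring 1.56 Å.

Next, the electrons. By bond order is meant the Wiberg bond order in the IAO basis, by charge the IAO charge, at B3LYP-D3(BJ)/def2-SVP. The saddle point carries a bond order of 0.25 for C3-C4 at the transition state and a bond order of 0.24 for C2-C8. Within the partners, the calculation finds a bond order of 1.33 for C3-N7, a bond order of 1.64 for C4-C8 and a bond order of 1.31 for C2-N7. Measured against the whole path, C3-C4 has made 25% of its change in bond order, and C2-C8 has made 24% of its change in bond order. On average the two forming bonds stand at 24% of their change in bond order. The blind forecast that the transition state would be early holds: the transition state is early.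

On timing, at the transition state, C3-C4 and C2-C8 are about equally far along. Along the path C3-C4 and C2-C8 change together, and along the path the bonds change in one stage. The calculation assigns a synchronicity of 0.98 at the transition state.

Now the frontier orbitals of the two partners. Partner A has the HOMO of partner A at -4.1 eV at B3LYP-D3(BJ)/def2-SVP and the LUMO of partner A at 0.0 eV at B3LYP-D3(BJ)/def2-SVP. Partner B has the HOMO of partner B at -7.4 eV at B3LYP-D3(BJ)/def2-SVP and the LUMO of partner B at -0.1 eV at B3LYP-D3(BJ)/def2-SVP. The gap from the HOMO of partner B to the LUMO of partner A at B3LYP-D3(BJ)/def2-SVP, 7.4 eV, is larger than the gap from the HOMO of partner A to the LUMO of partner B at B3LYP-D3(BJ)/def2-SVP, 4.0 eV. On charge, partner A has given up 0.16 e of charge at the transition state, and partner B has taken up 0.16 e of charge at the transition state.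

Energies come last. Unless the sentence names something else, read every energy as enthalpy at ωB97M-V/def2-TZVP on geometries from B3LYP-D3(BJ)/def2-SVP in the gas phase and every barrier as measured from the complex of the two partners. Reshaping the partners comes first in this account: the electronic distortion energy of partner A at B3LYP-D3(BJ)/def2-SVP in the gas phase, 8.7 kcal/mol, is larger than that of partner B, 6.9 kcal/mol. Against that stands an electronic interaction energy of -17.9 kcal/mol between the two distorted partners at the transition state at B3LYP-D3(BJ)/def2-SVP in the gas phase. Over the path as a whole the calculation gives a reaction energy of -59.8 kcal/mol at ωB97M-V/def2-TZVP//B3LYP-D3(BJ)/def2-SVP in the gas phase, in enthalpy, between the minima at the two ends of the path. And the climb itself: the barrier in enthalpy above the complex of the two partners in the gas phase, always with the saddle point and the minima on both sides as optimised at B3LYP-D3(BJ)/def2-SVP, comes to 4.2 kcal/mol at B3LYP-D3(BJ)/def2-SVP, 6.6 kcal/mol at B3LYP/6-31G(d), 3.4 kcal/mol at B3LYP-D3(BJ)/6-31G(d), 6.1 kcal/mol at M06-2X/6-311+G(d,p) and 6.6 kcal/mol at ωB97M-V/def2-TZVP. The blind forecast of 13.0 kcal/mol for the barrier in enthalpy above the complex of the two partners at ωB97M-V/def2-TZVP//B3LYP-D3(BJ)/def2-SVP in the gas phase came out 6.4 kcal/mol too high.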